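Let us begin at the reactant end of the path, with both molecules as drawn and every bond still in place. Here is the step, written out with its labels: `CC(=O)[CH:2]=[N+:8]=[N-:7].c1coc([C:5]#[CH:4])c1>>CC(=O)[C@H:2]1[N:8]=[N:7][C:5](c2ccco2)=[CH:4]1`.

The step drawn here, read from left to right, is a 1,3-dipolar cycloaddition of a diazo compound to an alkyne.

Read the left side with me. In the diazo compound, C2 carries one hydrogen and a carbonyl group with its methyl. C2 is joined by a double bond to N8, which bears the positive formal charge, and N8 is joined by a double bond to N7, which bears the negative one. You have a chain of three atoms, with C2 and N7 as its two ends. In the alkyne, C4-C5 is a triple bond. C4 carries the terminal hydrogen, and C5 carries the furan ring.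

Now read the right side. Two bonds form, C2-C4 and N7-C5, and you can see that C2, N8, N7, C5 and C4 now make up a ring of five atoms. C2-N8 drops to a single bond, and C4-C5 is drawn as a double bond. C2 keeps its carbonyl group, C5 keeps the furan ring, and C4 keeps its hydrogen. The formal charges are gone from the drawing.

To put numbers on this path, you need two conventions. Throughout, the level is B3LYP-D3(BJ)/def2-SVP in the gas phase, the energies are given in electronic energy and a barrier is counted from the complex of the two partners, unless something else is named. Also, by bond order is meant the Wiberg bond order in the IAO basis, by charge the IAO charge.

Look at the pairs C2 and C4, N7 and C5: once 3% of the stretch of the path in which the bonds change lies behind, the electronic energy at B3LYP-D3(BJ)/def2-SVP in the gas phase has come to 13.5 kcal/mol above the complex of the two partners; C2-C4 measures 2.54 Å (bond order 0.07), N7-C5 measures 2.63 Å (0.05).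

Where does the transition state lie? The transition state is reached at 32% of the stretch of the path in which the bonds change.

How high is that saddle point? The calculation finds a barrier that comes to 21.1 kcal/mol in electronic energy above the complex of the two partners at B3LYP-D3(BJ)/def2-SVP in the gas phase. Right beside it stands a barrier that comes to 22.5 kcal/mol in electronic energy above the complex of the two partners at ωB97M-V/def2-TZVP//B3LYP-D3(BJ)/def2-SVP in the gas phase.

And is this transition state early or late? Early or late is judged here by the bond orders: on average the two forming bonds have come 28% of their way at the transition state (early under 40%, late over 60%), which makes it early; the place on the way, in per cent of the stretch, is a second measure.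

The path runs in one stage.

Now look once more at C2-C4 and N7-C5: once 100% of the stretch of the path in which the bonds change lies behind, the electronic energy at B3LYP-D3(BJ)/def2-SVP in the gas phase has come to 30.1 kcal/mol below the complex of the two partners; C2-C4 measures 1.51 Å (bond order 1.00), N7-C5 measures 1.56 Å (0.99).

At 100% of that stretch the path is not yet at its end: the energy there lies 8.1 kcal/mol above the minimum at the product end of the path. The step comes out with a -38.2 kcal/mol reaction energy in electronic energy between the minima at the two ends of the path at B3LYP-D3(BJ)/def2-SVP in the gas phase.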